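Start with the bonds: in `CO[Si:6]C.Clc1cccc([SiH3:4])c1>>CO[Si@@H:6](C)[SiH2:4]c1cccc(Cl)c1`, Si6-Si4 and Si6-H4 form and Si4-H4 breaks. As drawn, from left to right, this step is an insertion of a silylene into the Si-H bond of a hydrosilane. Partner A is `CO[Si:6]C`, which bears Si6, and partner B is `[SiH3:4]c1cccc(Cl)c1`, which bears Si4 and H4.

Look at what sits on the reacting atoms. As drawn, Si6 carries just a methoxy group and a methyl group. Si4 carries three hydrogens, H4 among them, and a benzene ring with a chlorine meta to the silicon. In the product, Si6 holds four groups: the methoxy group, the methyl group, the former H4 and Si4. Si4 keeps its ring and two hydrogens. So one hydrogen changes silicon, and the two silicon atoms end up joined.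

That leaves some plain questions for anyone planning around this step. How close are the two silicon atoms at the saddle point? Where does H4 stand between them? Which bond has come furthest? Does charge pass from one partner to the other? How high is the climb, and where does the step end?

The optimised saddle point has an Si6-Si4 distance of 2.40 Å at the transition state, against an Si6-Si4 distance of 2.37 Å at the product end of the path. As for H4, Si4-H4 at the transition state, 1.69 Å, is shorter than Si6-H4, 1.79 Å. The bond it leaves starts out at an Si4-H4 distance of 1.49 Å at the reactant end of the path, and the bond it goes to ends up at an Si6-H4 distance of 1.50 Å at the product end of the path.

Now, how far has each bond come? For this, charges are IAO charges and bond orders are Wiberg bond orders in the IAO basis, at B3LYP-D3(BJ)/def2-SVP. Si6-Si4 has covered 72% of the way to its product bond order at the transition state. On the hydrogen's side, Si6-H4 has covered 54% of the way to its product bond order, and Si4-H4 has covered 55% of the way to its product bond order. At the transition state, Si6-Si4 is further along than Si6-H4, and at the transition state, Si6-Si4 is further along than Si4-H4. The three forming and breaking bonds have made 60% of their change in bond order on average at the transition state, and the transition state is late.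

Next, the charge between the partners. Partner A has given up 0.04 e of charge at the transition state, and partner B has taken up 0.04 e of charge at the transition state.

Last come the energies, the figures a synthetic chemist looks for. For these, here the level is ωB97M-V/def2-TZVP//B3LYP-D3(BJ)/def2-SVP in the gas phase, energies are told in electronic energy and a barrier is measured from the complex of the two partners, save where something else is named. The calculation puts the climb at a barrier that comes to 12.6 kcal/mol above the complex of the two partners, in electronic energy at ωB97M-V/def2-TZVP//B3LYP-D3(BJ)/def2-SVP in the gas phase. The step ends at a reaction energy of -32.5 kcal/mol between the minima at the two ends of the path, in electronic energy at ωB97M-V/def2-TZVP//B3LYP-D3(BJ)/def2-SVP in the gas phase.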